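The drawn structures come first: `c1s[c:6](nc1)[CH2:1]c1c(N(C)C)c(nc(C)c1CC)O.O=C1c2ccccc2C(=O)[N:2]1[O:7]>>c1(nc(c(CC)c(c1N(C)C)[CH:1][c:6]1sccn1)C)O.c1ccc2C([N:2]([OH:7])C(=O)c2c1)=O`. On the left, C1 is a methylene carbon carrying H1, joined on one side to a pyridine ring and on the other to C6 of a thiazole ring. The pyridine ring also bears ethyl, methyl, hydroxy and dimethylamino groups. The phthalimide oxyl carries O7 on its ring nitrogen N2. On the right, the former H1 is bonded to O7: C1-H1 breaks and H1-O7 forms. This is a hydrogen atom transfer to the phthalimide N-oxyl radical.

The forecaster was shown the structures, the changing bonds, the method and the questions, and no number. The forecaster reasoned that the radical formed at C1 could spread into both rings. It thought this would make C1-H1 considerably weaker than an ordinary benzylic bond. It judged the new oxygen-hydrogen bond to be moderately strong. The ethyl and dimethylamino groups on either side of the ring carbon bearing C1 were expected to hinder the approach of the oxyl. The forecaster reasoned that these groups would also stop the developing radical from lying flat against that ring and would cost part of its stabilisation. The forecaster expected the thiazole ring to carry much of the delocalisation. It assumed that going from electronic energy to free energy would change the barrier only slightly.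

The forecaster pictured a nearly central transition state. It reasoned that an oxygen-hydrogen bond would be intrinsically shorter than a carbon-hydrogen bond, so similar lengths would mean a transfer not far along. It expected the two distances to H1 to come out close to each other.

Now the calculation. OrbMol v2 (a neural network potential) provided energies and geometries. The potential approximates ωB97M-V with def2-TZVPD. Electronic energies were corrected by a small network trained on similar steps at the potential's target DFT level. Barriers count from the partners' complex, as gas-phase free energy (low modes treated after Grimme, 298 K, 1 atm).

For the substrate and the oxyl, the computation shows a barrier that comes to 19.5 kcal/mol. The blind guess of 11.0 kcal/mol for the barrier proved 8.5 kcal/mol too low. The step itself comes with a reaction energy of -0.2 kcal/mol between the path's two minima, where the products lie together as one complex. The start is one located arrangement of the partners, in one conformer, which need not be the lowest.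

Next, the heavy atoms around the moving hydrogen. The three pictures of the bond to the thiazole ring show C1-C6 measuring 1.50 Å at the path's reactant end, a C1-C6 distance of 1.45 Å at the saddle point and a C1-C6 distance of 1.38 Å at the path's end. On the oxyl, the optimised structures show N2-O7 at 1.25 Å at the reactant end of the path, an N2-O7 distance of 1.31 Å at the transition state and an N2-O7 distance of 1.36 Å at the end of the path.

Then H1 itself. The reactant shows C1-H1 of length 1.09 Å at the reactant end. The saddle point has a C1-H1 distance of 1.34 Å at the saddle point; the forecast of 1.28 Å for C1-H1 lay 0.06 Å too short. On the oxygen side, the product shows H1-O7 measuring 1.00 Å in the path's last minimum. The saddle point has H1-O7 of length 1.22 Å at the transition state; the guess of 1.25 Å for H1-O7 came out 0.03 Å too long. A hydrogen bond that is not drawn joins the former H1 to a nitrogen (three bonds from C1) at the end. Thermal terms come from the uncorrected potential.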